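Nothing here is taken on trust, and the drawings open the case: `C[CH2:7][CH:8]=O.O[C:10]#[N:3]>>C[CH2:7]/[C:10](O)=[N:3]\[CH:8]=O` and `[H]/N=[CH:2]\C.N/[CH:12]=[N:1]\O>>[H]/N=[C:2](\C)[C@H:12](N)[NH:1]O`. Which barrier stands the higher, that of the first reaction, propanal with cyanic acid, or that of the second reaction, the imine of acetaldehyde with formamide oxime, and is the gap between them the same in electronic energy as in free energy?

Start with what anyone can check by eye. Propanal is an aldehyde with a chain of three carbons. A methyl group sits on C7, the methylene carbon, and C7 is joined to C8, the aldehyde carbon, which bears one hydrogen and a double bond to oxygen. Cyanic acid has a hydroxy group on C10, and a triple bond ties C10 to N3.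

Now trace the atoms into the product, one by one, and believe no arrow unchecked. C7 ends up bonded to C10, so C7-C10 forms. C8 ends up bonded to N3, so C8-N3 forms. C7-C8, the bond that held the ethyl group on the aldehyde carbon, breaks. C10-N3 is a triple bond on the left of the drawing and a double bond on the right. The reacting atoms C7, C8, N3 and C10 form a ring of four atoms at the transition state.

Audit the result. C10 now carries the ethyl group, the hydroxy group and the double bond to N3. N3 links C10 to C8, and C8 keeps its oxygen and its hydrogen, which makes a formyl group on nitrogen. The aldehyde has been cut in two, and the carbon-nitrogen unit of cyanic acid stands in the gap. The hydrogens sit on the ethyl group, on C8 and on the hydroxy oxygen, and each stays on the atom that held it at the start.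

The imine gets the same audit. C2 bears a methyl group, the hydrogen H2 and a double bond to a nitrogen that has a hydrogen of its own. Formamide oxime has an amino group and a hydrogen on C12, a double bond from C12 to N1, and a hydroxy group on N1.

In the product, C2 is bonded to C12, so C2-C12 forms. The former H2 now sits on N1, so H2-N1 forms and C2-H2 breaks. C12-N1 drops to a single bond. The reacting atoms C2, C12, N1 and H2 form a ring of four atoms at the transition state. C2 keeps its methyl group and its double bond to nitrogen, so the imine group is still there at the end. C12 now carries four different groups: a hydrogen, the amino group, N1 and the imine carbon, and the drawing marks it as a stereocentre. N1 bears the hydroxy group and the former H2. Every other hydrogen stays where it was drawn.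

Lay the two accounts side by side and test each claim. Each reaction draws two new bonds and one broken bond. Each makes a new carbon-carbon bond. Each has a bond between carbon and nitrogen that loses one order. The contrasts are just as easy to check. The broken bond joins two carbons in the first reaction and a carbon to a hydrogen in the second. The bond between carbon and nitrogen starts triple in the first and double in the second. The first reaction cuts a carbon chain, while the second joins two pieces with every carbon chain intact. The groups differ throughout, with an aldehyde on one side and an amino group and an oxime on the other.

Propanal with cyanic acid and the imine with the oxime stand side by side on these terms: in the second reaction a hydrogen is among the atoms whose bonds form or break, in the first reaction none is; both start from two molecules and end as one; the two are paired because their electronic barriers lie within 5.0 kcal/mol, their heavy atoms within three, they share no molecule and are not of one class.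

Each barrier is counted from the separated molecules; all stand at ωB97M-V/def2-TZVP on geometries from B3LYP-D3(BJ)/def2-SVP in the gas phase. Zero-point and thermal terms come from a frequency calculation at B3LYP-D3(BJ)/def2-SVP, at 298.15 K.

For the first reaction, in kcal/mol: 69.6 in electronic energy, 70.3 with zero-point energy, 69.5 as an enthalpy, 81.9 as a free energy (harmonic, 1 atm), 80.1 as a free energy (low modes after Grimme, 1 M).

The barrier of the second reaction, kind by kind, in kcal/mol: 65.3 (electronic energy), 64.8 (with zero-point energy), 64.4 (enthalpy), 76.1 (free energy, harmonic, 1 atm), 74.4 (free energy, low modes after Grimme, 1 M).

At 298.15 K a move of the standard state from 1 atm to 1 M takes 1.9 kcal/mol (RT ln 24.46) off both free-energy barriers: two molecules become one saddle point in each reaction. Apart from the standard state, the last step moves the first reaction's barrier by +0.1 and the second's by +0.2 kcal/mol: the low modes' treatment after Grimme.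

The first reaction's barrier is the higher in both: by 4.3 kcal/mol in electronic energy and by 5.7 kcal/mol in free energy (low modes after Grimme, 1 M), a gap wider by 1.4 kcal/mol. Zero-point energy changes the first reaction's barrier less the second's by +1.2, the step to enthalpy by -0.4, the step to free energy by +0.7 and the last step by -0.1 kcal/mol; a plus raises the first reaction's barrier against the second's. The largest of the four parts is that of zero-point energy; in 57 of every 100 pairs of this kind (a hydrogen at the changing bonds in one reaction alone; both from two molecules to one) chosen as this one is, computed alike, in which one step leads at all, the same step leads. With zero-point energy the second reaction's barrier changes by -0.5 and the first reaction's by +0.7 kcal/mol: the lower step is the second reaction's.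

C2-H2 breaks at the imine carbon, the atom that carries the methyl group and the double bond to nitrogen.

As drawn, the first reaction starts with seven bonds to hydrogen, the second with nine. Above 2,500 cm-1 the first reaction has seven modes in the two separate molecules and seven at the saddle point, the second nine and eight; in both the first count equals the number of bonds to hydrogen atoms; in the second reaction one bond to hydrogen breaks, C2-H2, and one such mode is missing at the saddle point; in the first reaction none breaks and none is missing. The modes above 2,500 cm-1 move the first reaction's barrier by +0.5 and the second's by -4.9 kcal/mol: the second reaction's part is the lower; all other modes together move the first's by +0.2 and the second's by +4.4 kcal/mol. In the second reaction all other modes together give back about what the modes above 2,500 cm-1 take. The zero-point step is the lower where a hydrogen is among the atoms whose bonds form or break, as in 67 of 100 pairs of this kind; here every pair of the kind is counted, whichever step leads, and only the two zero-point steps are compared.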